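I look at the drawing. The methoxy member runs `CO[c:3]1o[cH:5][cH:7][cH:4]1.FC(F)C[CH:9]=[O:2]>>CO[C@:3]12O[C@H:5]([CH:7]=[CH:4]1)[C@H:9](CC(F)F)[O:2]2`. The ethyl member has `CC[c:3]1[cH:4][cH:7][cH:5]o1` as its ring partner, and the aldehyde `[O:2]=[CH:9]CC(F)F` stays as it is. The one change is the group on C3. That group sits directly on a reacting atom. C3 takes the new bond to O2. C5 lies on the other side of the ring oxygen, carries only hydrogen, and takes the new bond to C9. Two bonds form, C5-C9 and C3-O2. C9-O2 drops to a single bond. C7-C4 rises to a double bond.

What would the group do? The forecaster reasoned that the ring would act as the diene and the aldehyde carbonyl as the dienophile. The forecaster thought that the barrier would depend on how easily the ring pushed electron density toward C9. It reasoned that positive character would gather at C3. It argued that an ethyl group would offer no lone pair to C3. It expected a methoxy lone pair to stabilize that charge and to make C5 more nucleophilic. The forecaster concluded that the methoxy member would have the lower barrier, and it guessed a number for the gap.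

Here the level is ωB97M-V/def2-TZVP//B3LYP-D3(BJ)/def2-SVP in the gas phase, energies are told in electronic energy and a barrier is measured from the separated molecules, save where something else is named. On the direction: the blind forecast that the methoxy member would have the lower barrier holds: the barrier in electronic energy above the separated molecules at ωB97M-V/def2-TZVP//B3LYP-D3(BJ)/def2-SVP in the gas phase for the ethyl member, 20.9 kcal/mol, is higher than that for the methoxy member, 12.7 kcal/mol. The blind forecast of 3.0 kcal/mol for the gap by which the methoxy member would lie below the other, both barriers taken in electronic energy above the separated molecules at ωB97M-V/def2-TZVP//B3LYP-D3(BJ)/def2-SVP in the gas phase, came out 5.2 kcal/mol too small. In the calculation, the barrier in electronic energy above the separated molecules at ωB97M-V/def2-TZVP//B3LYP-D3(BJ)/def2-SVP in the gas phase of the methoxy member lies 8.2 kcal/mol below that of the ethyl member.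

I turn to the two transition states. The reacting atoms form a ring of six atoms there, endo in both members. Bond orders are Wiberg bond orders in the IAO basis and charges are IAO charges, at B3LYP-D3(BJ)/def2-SVP. The group stands on C3. The bond to ask about now is C3-O2. In the optimised structures, C3-O2 at the transition state of the methoxy member, 2.19 Å, is longer than that bond at the transition state of the ethyl member, 2.05 Å. Then I take C5-C9, at the end of the ring that carries only hydrogen. The two members are about the same in the C5-C9 distance, the charge on C5 and the charge on C9, all at the transition state. I set the two new bonds of each member against each other. At the transition state of the methoxy member, C5-C9 is further along than C3-O2. At the transition state of the ethyl member, C5-C9 is further along than C3-O2. Then the place on the path. The transition state is central in both members.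

I commit to the ends of the step now. In the computed energies of the two sides, the reaction energy in electronic energy between the separate, relaxed molecules of the two sides at ωB97M-V/def2-TZVP//B3LYP-D3(BJ)/def2-SVP in the gas phase for the ethyl member, -2.8 kcal/mol, is higher than that for the methoxy member, -8.2 kcal/mol.

Charges remain. The two atoms to read are C3 and O2, the pair joined by the new bond. The charge on C3 at the transition state of the ethyl member, 0.33 e, is more negative than that at the transition state of the methoxy member, 0.49 e. The charge on O2 at the transition state of the ethyl member, -0.53 e, is more positive than that at the transition state of the methoxy member, -0.57 e. Does the charge on O2 go along with the barrier here? In this pair the lower barrier in electronic energy above the separated molecules at ωB97M-V/def2-TZVP//B3LYP-D3(BJ)/def2-SVP in the gas phase goes with the more negative charge on O2 at the transition state.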